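`C[C@:6](c1ccccc1)([CH2:8][CH:2]=[CH2:7])[CH:4]=[CH2:5]`

A methyl group and a phenyl ring sit on C6, the quaternary carbon of the reactant in `C[C@:6](c1ccccc1)([CH2:8][CH:2]=[CH2:7])[CH:4]=[CH2:5]>>C/[C:6](c1ccccc1)=[CH:4]\[CH2:5][CH2:7][CH:2]=[CH2:8]`. As drawn, from left to right, this step is a Cope rearrangement.

What else does C6 carry? It bears a vinyl group, made of C4 and C5, and an allyl group, made of C8, C2 and C7. With four different groups on it, C6 is a stereocentre as drawn.

What sits at the other reacting atoms? C4 and C2 each bear one hydrogen, C5 and C7 are methylene ends, and C8 is a methylene group joined to C6. The reactant is an open-chain diene: C5, C4, C6, C8, C2 and C7 run in one chain of six carbons, with a double bond at each end.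

Which bonds change? The two methylene ends are joined: C7-C5 forms, a new carbon-carbon single bond. In the middle of the chain, C8-C6 breaks. C2-C8 rises to a double bond and C6-C4 rises to a double bond, while C7-C2 drops to a single bond and C4-C5 drops to a single bond. At the saddle point the reacting atoms form a ring of six atoms, a chair.

What is new in the product? It is an open-chain diene with a new pair of neighbouring methylene groups, C5 and C7. C6 now bears the methyl group, the phenyl ring and a double bond, and C8 is a methylene end. The methyl group and C5 stand on the same side of the drawn double bond at C6.

Geometries from B3LYP-D3(BJ)/def2-SVP; on them electronic energies in the gas phase, barriers from the reactant at its lowest located minimum.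

The barrier of this step: 35.3 kcal/mol at M06-2X/def2-TZVP; 37.8 kcal/mol at ωB97M-V/def2-TZVP; the move, +2.5 kcal/mol.

Of its class 506 steps are computed alike: for them that move has a median of +2.2 kcal/mol, and eight of ten lie between +1.8 kcal/mol and +2.8 kcal/mol: this step lies inside that span.

The barrier at M06-2X/def2-TZVP with the class's median added came within 0.6 kcal/mol of the barrier at ωB97M-V/def2-TZVP in eight of ten or more of these steps: allow for as much on a next step of the class.

Held against this step: the sum, 37.5 kcal/mol, lies 0.3 kcal/mol from the barrier at ωB97M-V/def2-TZVP, 37.8 kcal/mol: inside the allowance.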